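Start with what you can read off the drawings. You have two azides and one alkene, `[CH2:4]=[CH:6]COC`. In `CC(C)(C)[N:8]=[N+:7]=[N-:3]` a tert-butyl group sits on N8; in `[N-:3]=[N+:7]=[N:8]c1ccc([N+](=O)[O-])cc1` a 4-nitrophenyl group sits on that same atom, and nothing else differs. N8 is a reacting atom. It gains a bond to C6, the alkene carbon that carries the methoxymethyl side chain, while N3 at the other end of the azide gains a bond to C4, the methylene end. N8-C6 and N3-C4 are the two new bonds, and they close a ring of five atoms. The varied group therefore sits directly on an atom that gains a bond.

What would you expect from the structures alone? The forecaster reasoned that the 4-nitrophenyl group should pull the azide orbitals down and strengthen the alkene's donation into the azide. It expected the tert-butyl group to do the opposite by raising those orbitals. It expected that group to press against the side chain on C6 during bond formation at N8, and that contact should add to the barrier. The forecaster concluded that the 4-nitrophenyl member would have the lower barrier and expected a definite gap between the two.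

Barriers are counted from the separated molecules; unless something else is named they are given in electronic energy, in the gas phase, at ωB97M-V/def2-TZVP//B3LYP-D3(BJ)/def2-SVP. On the direction of the effect, the blind forecast that the 4-nitrophenyl member would have the lower barrier holds: the barrier in electronic energy above the separated molecules at ωB97M-V/def2-TZVP//B3LYP-D3(BJ)/def2-SVP in the gas phase for the tert-butyl member, 19.5 kcal/mol, is higher than that for the 4-nitrophenyl member, 16.1 kcal/mol. The blind forecast of 3.0 kcal/mol for the gap by which the 4-nitrophenyl member would lie below the other, both barriers taken in electronic energy above the separated molecules at ωB97M-V/def2-TZVP//B3LYP-D3(BJ)/def2-SVP in the gas phase, came out 0.4 kcal/mol too small, which counts as a hit. Across the pair, the barrier in electronic energy above the separated molecules at ωB97M-V/def2-TZVP//B3LYP-D3(BJ)/def2-SVP in the gas phase of the 4-nitrophenyl member lies 3.4 kcal/mol below that of the tert-butyl member.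

Now the transition states. Where do you look first? The group sits on N8. The bond to ask about next is N8-C6. N8-C6 at the transition state of the tert-butyl member, 2.17 Å, is shorter than that bond at the transition state of the 4-nitrophenyl member, 2.22 Å. And the other new bond, inside each member? N8-C6 at the transition state of the tert-butyl member, 2.17 Å, is longer than N3-C4, 2.08 Å, and N8-C6 at the transition state of the 4-nitrophenyl member, 2.22 Å, is longer than N3-C4, 2.07 Å. By bond order is meant the Wiberg bond order in the IAO basis, at B3LYP-D3(BJ)/def2-SVP. What else can you set side by side? The two members are about the same in the N3-C4 distance, the share of its change in bond order that N8-C6 has made and the share of its change in bond order that N3-C4 has made, all at the transition state. And the position along the path? The transition state is early in both members.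

Where does the step end? The reaction energy in electronic energy between the separate, relaxed molecules of the two sides at ωB97M-V/def2-TZVP//B3LYP-D3(BJ)/def2-SVP in the gas phase for the 4-nitrophenyl member, -33.0 kcal/mol, is lower than that for the tert-butyl member, -29.5 kcal/mol. Now set a second pair of barriers beside the first: the barrier in electronic energy above the separated molecules at B3LYP-D3(BJ)/def2-SVP in the gas phase for the tert-butyl member, 12.3 kcal/mol, is higher than that for the 4-nitrophenyl member, 9.5 kcal/mol.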